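Let me set the structures down before anything else: `C[C:5]1(C)C[CH:9]1[CH2:3][C:6](=O)O>>C[C:5](C)(C[CH:9]=[CH2:3])[C:6](=O)O`.

The forecaster thought at once of a concerted shift. The forecaster pictured C6 moving from C3 across to C5 as the ring opened at C5-C9.

Before I follow that, I read the drawing for myself. C5, C9 and one ring methylene make a three-membered ring. C5 carries two methyl groups. C9 carries C3, and C3 carries the carboxyl carbon C6. In the product C6 is bonded to C5, and C9 and C3 are the two ends of a terminal double bond. So C5-C6 forms, C5-C9 breaks and C3-C6 breaks. C9-C3 rises to a double bond.

Now back to the forecaster's line of thought. The forecaster reasoned that a carboxyl carbon was a poor migrator. It would have no extended pi system to support a partial bond at both ends. The shift should then look like a loosely coupled homolysis and recombination. The forecaster reasoned that the opening ring and the tertiary C5 would keep the barrier below a pure bond dissociation.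

Then the lengths. The forecaster argued that C3-C6 should be long at the transition state, since C6 had to travel far enough to reach C5. C5-C9 was expected to open in concert and to trail a little, because the new double bond should form only as C6 departed. The forecaster concluded that the transition state would be central, with the ring partly open and C5-C6 still forming.

That is everything I carry into the numbers. I take them one at a time, and I start with the height of the step.

What follows is electronic energy at ωB97M-V/def2-TZVP on geometries from B3LYP-D3(BJ)/def2-SVP in the gas phase wherever nothing else is named, with each barrier counted from the minimum at the reactant end of the path.

How high is the saddle point? The barrier in electronic energy above the minimum at the reactant end of the path in the gas phase, always with the saddle point and the minima on both sides as optimised at B3LYP-D3(BJ)/def2-SVP, comes to 84.9 kcal/mol at B3LYP-D3(BJ)/def2-SVP, 85.4 kcal/mol at M06-2X/def2-TZVP and 84.7 kcal/mol at ωB97M-V/def2-TZVP. The blind forecast of 58.0 kcal/mol for the barrier in electronic energy above the minimum at the reactant end of the path at ωB97M-V/def2-TZVP//B3LYP-D3(BJ)/def2-SVP in the gas phase was 26.7 kcal/mol too low.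

I note the balance of the step as well. Next comes a reaction energy in electronic energy between the minima at the two ends of the path at ωB97M-V/def2-TZVP//B3LYP-D3(BJ)/def2-SVP in the gas phase that comes to -2.6 kcal/mol.

Now the structure at the top of the climb. It has a single imaginary frequency of 961i cm-1. So I am looking at one saddle point, and I can go through its bonds.

Which bond do I take up now? The ring bond. The calculation starts it with a C5-C9 distance of 1.52 Å at the reactant end of the path. The optimised saddle point has a C5-C9 distance of 2.01 Å at the transition state. The forecast of 2.05 Å for C5-C9 was 0.04 Å too long, which counts as a hit.

On to the bond that holds the carboxyl carbon on the methylene. The path opens with a C3-C6 distance of 1.51 Å at the reactant end of the path. The saddle point carries a C3-C6 distance of 1.65 Å at the transition state. The forecast of 2.25 Å for C3-C6 was 0.60 Å too long.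

I put those two side by side: C3-C6 at the transition state, 1.65 Å, is shorter than C5-C9, 2.01 Å.

One bond is still open, the new one. The saddle point has a C5-C6 distance of 1.89 Å at the transition state. The computed product side has a C5-C6 distance of 1.53 Å at the product end of the path.

What does the motion over the top look like? I go through the imaginary mode bond by bond. C5-C6 makes up 50% of the stretching of the three forming and breaking bonds in the imaginary mode. C3-C6 makes up 31% of the stretching of the three forming and breaking bonds in the imaginary mode. C5-C9 makes up 19% of the stretching of the three forming and breaking bonds in the imaginary mode.

Distances are done. Next I need bond orders. Here by bond order is meant the Wiberg bond order in the IAO basis, by charge the IAO charge, at B3LYP-D3(BJ)/def2-SVP.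

The saddle point carries C5-C6 with a bond order of 0.57 at the transition state, C5-C9 with a bond order of 0.25 and C3-C6 with a bond order of 0.73. Beside them stands C9-C3 with a bond order of 1.14.

How far has each bond come on its way? I go one at a time. C5-C6 has covered 62% of the way to its product bond order. C5-C9 has covered 74% of the way to its product bond order. C3-C6 has covered 25% of the way to its product bond order. The forecast that C5-C9 would trail a little does not hold: it is well ahead of C3-C6.

One question remains: where on the path does this structure stand as a whole? On average the three forming and breaking bonds stand at 53% of their change in bond order. The blind forecast that the transition state would be central holds: the transition state is central.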